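The two reactants are `CC(=O)[C:4]#[N+:1][O-:8]` and `CN(C)/[CH:6]=[CH:3]/C#N`. In the nitrile oxide, C4 carries an acetyl group on one side and is triply bonded to N1 on the other; N1 bears the formal positive charge and O8, at the end of the chain, the formal negative one. In the alkene, the double bond C6-C3 has a dimethylamino group on C6 and a cyano group on C3, placed trans to one another as drawn. The product `CC(=O)[C:4]1=[N:1][O:8][C@H:3](C#N)[C@H:6]1N(C)C` is a ring of five atoms in which C4 is joined to C6 and O8 to C3. The acetyl-bearing carbon therefore ends next to the carbon with the dimethylamino group, and the oxygen ends on the carbon with the cyano group.

The list of changes can be read from these drawings. C4-C6 forms and O8-C3 forms. C4-N1 drops to a double bond, and C6-C3 drops to a single bond. The formal charges on N1 and O8 are gone in the product. The reacting atoms form a ring of five atoms at the transition state.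

Three questions remain open, and the drawings do not settle them. How high is the barrier? Where on the path does the transition state lie? Do the two new bonds close together, or one after the other?

Two conventions are needed for what comes next. On the energies, barriers are counted from the complex of the two partners; unless something else is named they are given in electronic energy, in the gas phase, at B3LYP-D3(BJ)/def2-SVP. On the bonds, the bond orders are of Wiberg's kind, in the IAO basis.

The path is followed here from the reactant end. The things to look at near the start of the stretch are the two distances between the partners, from C4 to C6 and from O8 to C3, and the energy that goes with them. In the calculation, at 1% of the stretch of the path in which the bonds change the electronic energy at B3LYP-D3(BJ)/def2-SVP in the gas phase is 15.3 kcal/mol above the complex of the two partners, with C4-C6 at 2.46 Å (bond order 0.07), O8-C3 at 2.72 Å (0.03).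

The next matter is the top of the profile. As to its position, the transition state comes at 36% of the stretch of the path in which the bonds change. The climb to it comes out as a barrier in electronic energy above the complex of the two partners at B3LYP-D3(BJ)/def2-SVP in the gas phase that comes to 23.9 kcal/mol. On the same geometries, the second method yields a barrier in electronic energy above the complex of the two partners at ωB97M-V/def2-TZVP//B3LYP-D3(BJ)/def2-SVP in the gas phase that comes to 26.8 kcal/mol.

Beyond the top, the same two contacts are the ones to watch, now on the product side of the path, where each can be set against the length it has as a single bond in the ring. The computed path shows that at 75% of the stretch of the path in which the bonds change the electronic energy at B3LYP-D3(BJ)/def2-SVP in the gas phase is 9.2 kcal/mol above the complex of the two partners, with C4-C6 at 1.59 Å (bond order 0.87), O8-C3 at 1.97 Å (0.59).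

There remains the question of sequence for the two new bonds, which the calculation treats by following each bond order along the whole stretch. By that measure, along the path C4-C6 changes before O8-C3.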